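The reaction is drawn as `CCO[C:9]1=[C:7](C(=O)OC)[C@H:6]2O[C@@H:8]1[CH:3]=[CH:2]2>>CCO[C:9]#[C:7]C(=O)OC.o1[cH:6][cH:2][cH:3][cH:8]1`. On the left stands a bicycle with C6 and C8 as its bridgeheads, each bonded to the bridging oxygen. C7, next to C6, carries the methyl ester group. C9, next to C8, carries the ethoxy group, and a double bond joins C9 and C7. C2 and C3, joined by a second double bond, carry only hydrogen. Comparing the two sides of the arrow, C6-C7 and C8-C9 break. C9-C7, double on the left, is triple on the right, in an alkyne that keeps both the ester and the ethoxy group. The atoms C6, C2, C3 and C8 end up in the ring of the furan, together with the bridging oxygen.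

The step drawn here, read from left to right, is a retro-Diels-Alder loss of an alkyne from a 7-oxanorbornadiene to a furan.

How high is the saddle point of this step? From which point is that height counted? And what does the number become when the energy is evaluated with another method on the same geometries?

For what comes next, energies are given in electronic energy at ωB97M-V/def2-TZVP//B3LYP-D3(BJ)/def2-SVP in the gas phase, unless something else is named, and a barrier is counted from the reactant at its lowest located minimum. The calculation places the saddle point at a 47.7 kcal/mol barrier in electronic energy above the reactant at its lowest located minimum at ωB97M-V/def2-TZVP//B3LYP-D3(BJ)/def2-SVP in the gas phase.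

The starting point comes next. Only one molecule stands on the left of the arrow, so there are no two partners to separate. A second starting point stands beside the first: the path itself, with a 47.7 kcal/mol barrier in electronic energy above the minimum at the reactant end of the path at ωB97M-V/def2-TZVP//B3LYP-D3(BJ)/def2-SVP in the gas phase.

Now the level of theory. Here the structures stay fixed and only the evaluation of the energy changes: with the saddle point and the minima on both sides kept as optimised at B3LYP-D3(BJ)/def2-SVP, the barrier in electronic energy above the reactant at its lowest located minimum in the gas phase comes to 41.7 kcal/mol at B3LYP-D3(BJ)/def2-SVP, 48.6 kcal/mol at ωB97X-D/6-311+G(d,p), 49.3 kcal/mol at ωB97X-D/def2-SVP, 48.0 kcal/mol at ωB97X-D/def2-TZVP and 47.7 kcal/mol at ωB97M-V/def2-TZVP. The same figures can also be read as shifts. Set against B3LYP-D3(BJ)/def2-SVP, ωB97X-D/6-311+G(d,p)//B3LYP-D3(BJ)/def2-SVP raises the barrier, counted from the reactant at its lowest located minimum, by 7.0 kcal/mol, both in electronic energy in the gas phase. Turning to the smaller basis of the same functional, set against B3LYP-D3(BJ)/def2-SVP, ωB97X-D/def2-SVP//B3LYP-D3(BJ)/def2-SVP raises the barrier, counted from the reactant at its lowest located minimum, by 7.6 kcal/mol, both in electronic energy in the gas phase. For the triple-zeta basis, set against B3LYP-D3(BJ)/def2-SVP, ωB97X-D/def2-TZVP//B3LYP-D3(BJ)/def2-SVP raises the barrier, counted from the reactant at its lowest located minimum, by 6.3 kcal/mol, both in electronic energy in the gas phase.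

Where does the step lead, once the alkyne and the furan have parted?

The path closes with a reaction energy of 25.0 kcal/mol in electronic energy between the minima at the two ends of the path at ωB97M-V/def2-TZVP//B3LYP-D3(BJ)/def2-SVP in the gas phase. The same path also shows a reaction energy of 21.4 kcal/mol in electronic energy between the minima at the two ends of the path at B3LYP-D3(BJ)/def2-SVP in the gas phase.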